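`C[CH:3]1OC(=O)[CH:5]=[C:1]1[OH:2]`

Three atoms carry this step: C1, C3 and C5, and at the saddle point they make up the ring of reacting atoms, a ring of three. What does the drawn reactant `C[CH:3]1OC(=O)[CH:5]=[C:1]1[OH:2]` show about them? C3 bears the methyl group and is bonded to the ring oxygen and to C1. C1 bears the hydroxyl oxygen O2 and is joined to C5 by a double bond. C5 is bonded to the carbonyl carbon of the lactone. In the product `[H]/[O+:2]=[C-:1]/[CH:5]1C(=O)O[CH:3]1C` the C3-C1 bond breaks and the C3-C5 bond forms. C1 leaves the lactone ring with O2 and hangs on C5 as a side group, drawn with a negative formal charge on C1 and a positive one on O2. The lactone ring of five atoms has become a ring of four.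

What has to be fixed before any height can be stated for such a step? The convention comes in here: the level is B3LYP-D3(BJ)/def2-SVP in the gas phase and the energies are given in electronic energy, unless something else is named; a barrier is counted from the minimum at the reactant end of the path. The saddle point and the minima on both sides were optimised at that level; the two other levels are single points on those geometries.

How does the barrier move when the level is changed, and which way? For the step to the next level, in electronic energy in the gas phase, the change from B3LYP-D3(BJ)/def2-SVP to M06-2X/def2-TZVP//B3LYP-D3(BJ)/def2-SVP lowers the barrier, counted from the minimum at the reactant end of the path, by 1.4 kcal/mol. For the step to the last of the three, in electronic energy in the gas phase, the change from B3LYP-D3(BJ)/def2-SVP to ωB97M-V/def2-TZVP//B3LYP-D3(BJ)/def2-SVP lowers the barrier, counted from the minimum at the reactant end of the path, by 3.4 kcal/mol.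

How high, then, is the climb itself at each of the three levels? Taken in the same order, on the geometries optimised at B3LYP-D3(BJ)/def2-SVP, the saddle point's and those of the minima on both sides, the barrier in electronic energy above the minimum at the reactant end of the path in the gas phase comes to 91.0 kcal/mol at B3LYP-D3(BJ)/def2-SVP, 89.6 kcal/mol at M06-2X/def2-TZVP and 87.7 kcal/mol at ωB97M-V/def2-TZVP.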